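`CNC(=O)[C:5]([CH2:4][O:9][CH:7]=[CH2:3])=[CH2:1]>>CNC(=O)[C:5](=[CH2:4])[CH2:1][CH2:3][CH:7]=[O:9]`

`OC[C:5]([CH2:4][O:9][CH:7]=[CH2:3])=[CH2:1]>>OC[C:5](=[CH2:4])[CH2:1][CH2:3][CH:7]=[O:9]`

Taken from left to right as drawn, the one reaction is a Claisen-type [3,3]-sigmatropic rearrangement of an allyl vinyl or allyl aryl ether, sulfide or amine and so is the other.

The methylcarbamoyl member and the hydroxymethyl member share the six labelled atoms at which bonds change: C1, C3, C4, C5, C7 and O9. On the left-hand side of each reaction stands an ether: O9 joins the vinyl unit, in which C7 is double-bonded to C3, to the methylene carbon C4. C4 is bonded to C5, and C5 carries the terminal methylene carbon C1 through a double bond. On the right-hand side of each stands an aldehyde, with O9 double-bonded to C7, at the end of the chain C7-C3-C1-C5, and C4 is the terminal methylene carbon on C5. The new bond on the right-hand side is C3-C1, and O9-C4 is lost. C7-O9 rises to a double bond, as does C4-C5, while C3-C7 and C5-C1 each drop to a single bond. The one group changed is the substituent on C5: the methylcarbamoyl group in the methylcarbamoyl member, the hydroxymethyl group in the hydroxymethyl member. On both sides of each reaction, this group sits directly on C5, an atom whose bonds change, and C5 lies between C1 and C4.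

One definition serves both members: right-hand side less left-hand side, taken between the reactant and the product, each at its lowest located minimum; the four reaction energies are computed at B3LYP-D3(BJ)/def2-SVP for the gas phase; lower means further towards the negative; at 1.0 kcal/mol or less apart, two reaction energies are too close to call; neither kind of energy has structures of its own: structures and harmonic frequencies are those of B3LYP-D3(BJ)/def2-SVP; zero-point correction means adding, for each molecule, the energy that its harmonic vibrations keep at absolute zero. In electronic energy the reaction energy of the methylcarbamoyl member is -17.6 kcal/mol and that of the hydroxymethyl member -20.1 kcal/mol; the hydroxymethyl member's reaction energy is the lower of the two, by 2.5 kcal/mol. The reaction energies in the zero-point-corrected energy are -17.9 kcal/mol (the methylcarbamoyl member) and -20.2 kcal/mol (the hydroxymethyl member); the two differ by 2.3 kcal/mol, with the hydroxymethyl member the lower. The difference, the hydroxymethyl member's reaction energy less the methylcarbamoyl member's, is what a formal exchange would cost or give: the hydroxymethyl member's reaction forwards together with the methylcarbamoyl member's backwards. The shifts from electronic energy to the zero-point-corrected energy are -0.3 kcal/mol (the methylcarbamoyl member) and -0.1 kcal/mol (the hydroxymethyl member); that takes the difference from -2.5 kcal/mol to -2.3 kcal/mol: a change of 0.2 kcal/mol. The count for this class covers 1,477 pairs built from 1,515 reactions: one reaction energy shifts by 0.4 kcal/mol and a pair's difference by 0.2 kcal/mol (median sizes); in eight pairs out of ten the difference changes by 0.4 kcal/mol at most; a lower member can be named in electronic energy in 1,083 pairs: in the zero-point-corrected energy the same member is lower in 1,047, the other in none, and the call is too close in 36; this pair was itself counted. On a further pair from this class, the difference in electronic energy is kept as the estimate in the zero-point-corrected energy, with 0.4 kcal/mol either way covering eight cases out of ten; the ranking is kept in 1,047 of 1,083 ranked pairs; single reaction energies are shifted at least twice as much, 0.4 kcal/mol against 0.2 kcal/mol in the median; what is measured is the change of the kind of energy, not the error of the harmonic treatment. Held against that rule, this pair's difference changes by 0.2 kcal/mol, within the rule's 0.4 kcal/mol; in electronic energy as in the zero-point-corrected energy, the lower reaction energy belongs to the hydroxymethyl member.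

How often such an estimate holds was counted on some computed cases of the class; for further cases it may hold less often.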